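`O=C[C@H:9](O)[C:5]#[N:6]`

Both reactions turn a nitrile into an isonitrile at one and the same carbon. In each reactant C9 carries a hydrogen atom, a hydroxyl group and the cyano group, which is attached through C5, while N6 stands at the outer end of the triple bond. In each product the cyano unit is turned round: N6 is bonded to C9 and bears the formal positive charge, and C5 is the terminal atom with the formal negative charge. Two bonds change. C9-C5 breaks. C9-N6 forms. The three reacting atoms make up a ring of three atoms at the transition state, and the other atoms keep their bonds as drawn.

The one difference is the fourth group on C9. In `O=C[C@H:9](O)[C:5]#[N:6]>>O=C[C@H:9](O)[N+:6]#[C-:5]` it is a formyl group; in `C#C[C@H:9](O)[C:5]#[N:6]>>C#C[C@H:9](O)[N+:6]#[C-:5]` it is an ethynyl group. The varied group therefore sits directly on a reacting atom, the one atom that takes part in both bond changes, and it is itself left untouched.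

What does this exchange do to the height of the barrier? How far has each of the two bonds come at the saddle point of each member? What charge sits on the three ring atoms there? Where does the step end in energy?

The barrier is the first quantity to settle, and what follows is electronic energy at ωB97M-V/def2-TZVP on geometries from B3LYP-D3(BJ)/def2-SVP in the gas phase wherever nothing else is named, with each barrier counted from the minimum at the reactant end of the path. At this level of theory from the ethynyl member to the formyl member the barrier goes down by 3.5 kcal/mol, from 52.0 kcal/mol to 48.5 kcal/mol.

The transition states are then examined bond by bond, and by bond order is meant the Wiberg bond order in the IAO basis, by charge the IAO charge, at B3LYP-D3(BJ)/def2-SVP. The varied group stands on C9, and C9-C5 is the bond that this atom has to give up. For this bond the calculation gives that C9-C5 has covered 67% of the way to its product bond order at the transition state of the formyl member, and that C9-C5 has covered 62% of the way to its product bond order at the transition state of the ethynyl member. The new bond of C9 comes next: C9-N6 has covered 31% of the way to its product bond order at the transition state of the formyl member, and C9-N6 has covered 32% of the way to its product bond order at the transition state of the ethynyl member. Within one member the two bonds can be set against each other, and the calculation finds that at the transition state of the formyl member, C9-C5 is further along than C9-N6. As to the place of the saddle point along the path, the transition state is central in both members.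

The atom that bears the varied group is also the one whose charge is of interest. The analysis finds C9 with a charge of 0.19 e at the transition state of the formyl member and C9 with a charge of 0.21 e at the transition state of the ethynyl member. For the remaining quantities the calculation finds that the two members are about the same in the share of its change in bond order that C9-N6 has made, the charge on C5 and the charge on N6, all at the transition state.

The end of the step remains, and at this level the reaction energy in electronic energy between the minima at the two ends of the path at ωB97M-V/def2-TZVP//B3LYP-D3(BJ)/def2-SVP in the gas phase for the ethynyl member, 16.3 kcal/mol, and that for the formyl member, 16.5 kcal/mol, are about the same.

The geometries come from their own level of theory, which yields barriers as well: it gives a barrier of 54.3 kcal/mol in electronic energy above the minimum at the reactant end of the path at B3LYP-D3(BJ)/def2-SVP in the gas phase for the ethynyl member and a barrier of 50.9 kcal/mol in electronic energy above the minimum at the reactant end of the path at B3LYP-D3(BJ)/def2-SVP in the gas phase for the formyl member.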